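What happens when these two molecules meet, and how high is the climb on the way?

Let us start from the drawing and take it slowly: `C[N-:2][N+:5]#[C:8]c1ccc([N+](=O)[O-])cc1.C[C:9]#[CH:6]>>C[n:2]1[n:5][c:8](-c2ccc([N+](=O)[O-])cc2)[c:9](C)[cH:6]1`. Look at the molecule with the nitro group. N2 carries a methyl group and a formal negative charge. Its neighbour N5 carries a formal positive charge and is joined by a triple bond to C8. C8 in turn bears a phenyl ring, and that ring has the nitro group at the para position. Now look at the alkyne. C9 carries a methyl group, C6 carries a hydrogen, and the two are joined by a triple bond.

The labels in the product tell us which atoms meet. Two bonds form: C8-C9 and N2-C6. So the carbon with the aryl ring ends up bonded to the carbon with the methyl group, and the nitrogen with the methyl group ends up bonded to the carbon with the hydrogen. N5 takes no new partner and stays between N2 and C8. The drawn product has a five-membered ring.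

The step drawn here, read from left to right, is a 1,3-dipolar cycloaddition of a nitrile imine to an alkyne.

Two things stay open until we walk along the path: where the transition state lies, and how high it stands. One convention for the numbers on the way: energies are given in electronic energy at B3LYP-D3(BJ)/def2-SVP in the gas phase, unless something else is named, and a barrier is counted from the complex of the two partners. For the bonds, the bond orders are of Wiberg's kind, in the IAO basis.

Take the two pairs of atoms that must meet, C8 with C9 and N2 with C6. In the calculation, at 1% of the stretch of the path in which the bonds change the electronic energy at B3LYP-D3(BJ)/def2-SVP in the gas phase is 9.6 kcal/mol above the complex of the two partners, with C8-C9 at 2.62 Å (bond order 0.07), N2-C6 at 2.56 Å (0.07).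

Where does the transition state lie on this stretch? The transition state comes at 22% of the stretch of the path in which the bonds change. How high does it stand? The climb comes out as a 13.0 kcal/mol barrier in electronic energy above the complex of the two partners at B3LYP-D3(BJ)/def2-SVP in the gas phase. Beside it stands a 14.2 kcal/mol barrier in electronic energy above the complex of the two partners at ωB97M-V/def2-TZVP//B3LYP-D3(BJ)/def2-SVP in the gas phase. How much of the bond change has happened at that saddle point? The two forming bonds have made 17% of their change in bond order at the transition state, on average: by that measure (under 40% early, over 60% late) it is early; where it lies on the way, in per cent of the stretch, is another measure. The path runs in one stage.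

Now look again at C8-C9 and N2-C6: at 76% of the stretch of the path in which the bonds change the electronic energy at B3LYP-D3(BJ)/def2-SVP in the gas phase is 48.0 kcal/mol below the complex of the two partners, with C8-C9 at 1.65 Å (bond order 1.01), N2-C6 at 1.73 Å (0.94). The point at 76% of that stretch is not the path's end: its energy stands 56.0 kcal/mol above the minimum at the product end of the path. For the whole step, the calculation finds a reaction energy of -104.0 kcal/mol in electronic energy between the minima at the two ends of the path at B3LYP-D3(BJ)/def2-SVP in the gas phase.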